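On seeing the structures, the forecaster thought of a four-centre fragmentation. The reactant `[H]/N=[C:1](\C)[CH:5](N)[C:3](=O)[OH:9]` carries a carboxyl group and an imine carbon on the same carbon atom, C5. The products are `N[CH:5]=[C:3]=O` and `[H]/N=[C:1](/C)[OH:9]`. Between the two drawings, C1-O9 forms, C5-C1 breaks and C3-O9 breaks. The reacting atoms C1, C5, C3 and O9 make a ring of four atoms at the transition state.

The forecaster reasoned that the orbitals of the breaking carbon-carbon bond and of the forming carbon-oxygen bond would overlap poorly in so small a ring. The forecaster judged the two fragments to be unstable species, so that the step should cost energy. From this the forecaster inferred that the transition state would be late and would look like the products. It reasoned that the carbon-carbon bond should already be stretched a long distance at that point, while the new bond from oxygen to the trigonal carbon should still be forming. The forecaster expected some help from the imine nitrogen and from the amino group, but it thought that this help would be limited. With an unfavourable outcome and nothing to ease the four-membered arrangement, the forecaster expected the barrier to be large.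

The geometry of the saddle point comes next. The calculation gives lengths of 1.81 Å for C1-O9 and 2.48 Å for C5-C1 and 1.60 Å for C3-O9 at the transition state. For what follows on bond orders, the charges are IAO charges and the bond orders are of Wiberg's kind, in the IAO basis, at B3LYP-D3(BJ)/def2-SVP on the data set's geometries. At the saddle point the calculation gives a bond order of 0.18 for C5-C1 at the transition state, and a bond order of 0.44 for C1-O9. The bond from the hydroxyl oxygen to the carboxyl carbon is the third to ask about: the bond order of C3-O9 at the transition state, 0.63, is larger than that of C5-C1, 0.18. The carbon-carbon bond that stays, drawn single in the reactant and double in the ketene product, has a bond order of 1.39 for C5-C3 at the transition state. On how far each of the changing bonds has come: C5-C1 stands at 81% of its change in bond order, and C1-O9 stands at 41% of its change in bond order. For the remaining bond, C3-O9 stands at 42% of its change in bond order. Two facts of the calculation belong here: C5-C1 is further along than C1-O9 at the transition state, and C5-C1 is further along than C3-O9 at the transition state. As a figure for the whole ring, on average the three forming and breaking bonds stand at 55% of their change in bond order at the transition state. The calculation also gives a synchronicity of 0.76 at the transition state.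

The energies need a convention: the level is B3LYP-D3/TZVP in the gas phase and the energies are given in electronic energy, unless something else is named; a barrier is counted from the reactant as the data set optimised it on its own. The energies are the RGD1 data set's own, at B3LYP-D3/TZVP; the set assigned the saddle point to this reaction with a trained classifier and reports no path followed from it at a DFT level; bond orders and charges are ours, at B3LYP-D3(BJ)/def2-SVP on the data set's geometries. For the forward direction the calculation gives a barrier of 79.9 kcal/mol in electronic energy at B3LYP-D3/TZVP in the gas phase (above the reactant as the data set optimised it on its own). Between the two sides it gives a reaction energy of 35.1 kcal/mol in electronic energy at B3LYP-D3/TZVP in the gas phase (between the molecules of the two sides, each as the data set optimised it on its own). For the back reaction of the two fragments it gives a reverse barrier of 44.8 kcal/mol in electronic energy at B3LYP-D3/TZVP in the gas phase (above the separate products, each as the data set optimised it on its own).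

The verdicts can now be taken item by item. On the forming bond: the blind forecast of 1.92 Å for C1-O9 at the transition state came out 0.11 Å too long, which counts as a hit. On the breaking carbon-carbon bond: the forecast of 2.10 Å for C5-C1 came out 0.38 Å too short. On the position of the saddle point: the blind forecast that the transition state would be late does not hold: the saddle point is central. On the height of the barrier: the blind forecast of 62.0 kcal/mol for the barrier in electronic energy at B3LYP-D3/TZVP in the gas phase (above the reactant as the data set optimised it on its own) came out 17.9 kcal/mol too low.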